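Read the groups off this drawing, `C[N:4]=[C:2]=O.C=[C:9](C)[C:3](=O)O>>C=[C:9](C)[C:2](=O)[N:4](C)[C:3](=O)O`, and you see a methyl group on N4, a doubly bound oxygen on C2, and a methyl group and a methylene end on C9. The steps classed with this one are steps that start from two molecules, taken from a public data set and computed anew; they share one pattern of bonds with it: a carbon-carbon bond forms, a carbon-nitrogen bond forms, a carbon-carbon bond breaks and a carbon-nitrogen double bond becomes a single bond. The sorting looks at the changing bonds and at which of them share an atom, at nothing beyond in the molecules; the members hold up to 10 non-hydrogen atoms.

What are the two molecules? You have methyl isocyanate, in which N4 is double-bonded to C2, and methacrylic acid, in which C9 carries its methylene end by a double bond and is single-bonded to C3, the carbon of the carboxylic acid group with its doubly bound oxygen and its hydroxyl group. Which atoms of one partner meet which atoms of the other? C2 of the isocyanate meets C9 of the acid, and N4 of the isocyanate meets C3 of the acid. What happens to the bonds among those atoms? C2-C9 forms as a new bond, and N4-C3 forms as a new bond. C3-C9 breaks. N4-C2 drops to a single bond. What shape do these atoms take? At the saddle point the reacting atoms C2, C9, C3 and N4 form a ring of four atoms. And what is new in the product? C9 now bears the carbonyl carbon C2 in the place of C3, and N4 now bears three carbons: its methyl carbon, C2 and C3. You can read C2 there as an amide carbonyl carbon, and C3 as the carbon of a carboxylic acid group that stands on nitrogen.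

Counted from the separated molecules: electronic energies, gas phase, geometries from B3LYP-D3(BJ)/def2-SVP throughout. This step's barrier is 64.3 kcal/mol at B3LYP/def2-SVP and 58.0 kcal/mol at B3LYP-D3(BJ)/def2-SVP: it moves by -6.3 kcal/mol. The class's own record, 44 steps computed alike: a median move of -6.8 kcal/mol, eight of ten from -8.2 kcal/mol to -5.1 kcal/mol: this step lies inside that span. The barrier at B3LYP/def2-SVP with the class's median added came within 1.7 kcal/mol of the barrier at B3LYP-D3(BJ)/def2-SVP in eight of ten or more of these steps: allow for as much on a next step of the class. For this step the sum of 64.3 kcal/mol and the median is 57.5 kcal/mol; the barrier at B3LYP-D3(BJ)/def2-SVP is 58.0 kcal/mol, 0.5 kcal/mol away, within the allowance; without the median the distance is 6.3 kcal/mol. This step is one of the 44 steps counted.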